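`COc1cccc([C:6]2=[C:2](Cl)[CH2:5][O:8][C:1](=O)[CH2:4]2)c1`

Groups on and next to the reacting atoms, read off the drawing: a chlorine on C2, a meta-methoxyphenyl group on C6, a carbonyl oxygen on C1, with C4 and C5 as the two methylene carbons of the ring: `COc1cccc([C:6]2=[C:2](Cl)[CH2:5][O:8][C:1](=O)[CH2:4]2)c1>>COc1cccc([C:6]([C:2](Cl)=[CH2:5])=[CH2:4])c1.O=[C:1]=[O:8]`. The step drawn here, read from left to right, is a retro-hetero-Diels-Alder loss of carbon dioxide from a 3,6-dihydro-2-pyranone to a diene.

The reactant is a six-membered ring, running C1, O8, C5, C2, C6, C4 and back to C1. The ester group takes up C1 and O8, with the methylene C5 on the ring oxygen and the methylene C4 on the carbonyl carbon. The ring's one double bond is C6-C2. Two bonds break: C4-C1 and C5-O8. These are the bonds that tie the ester unit to the carbon chain, one on each side of it. C1 and O8 leave with the carbonyl oxygen as carbon dioxide, and O8-C1 rises to a double bond there. The four carbons left behind make up the open-chain diene. C4-C6 rises to a double bond, C2-C5 rises to a double bond, and C6-C2 drops to a single bond. In the diene, C4 and C5 are the terminal methylene ends, each with two hydrogens, and C2 and C6 are its two inner carbons, bonded to each other.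

The geometries are those optimised in the gas phase, and a solvent model enters by single-point energies on them; the level is B3LYP-D3(BJ)/def2-SVP throughout, and the kind of energy is electronic; barriers are heights above the reactant at its lowest located minimum. This step's barrier stands at 39.2 kcal/mol in the gas phase and at 38.0 kcal/mol in a conductor-like polarizable continuum model of toluene; the shift with the change of medium is -1.2 kcal/mol. In the class as counted, 493 steps, eight of ten shifts lie from -2.2 kcal/mol to -0.4 kcal/mol, around a median of -1.2 kcal/mol; this step is one of the counted; it lies within that span. As for a further step of this class, the class's rule gives that step's barrier in the conductor-like model of toluene as the one in the gas phase less 1.2 kcal/mol; the margin on that is 1.0 kcal/mol (so far does the span reach from its median); what the margin covers is the shift's spread among the counted steps, not a model's error; at 1.0 kcal/mol the margin is over half of the median's 1.2 kcal/mol: the rule says which way the barrier shifts rather than how far. For the step at hand, 39.2 kcal/mol less 1.2 kcal/mol gives 38.0 kcal/mol, the very value computed in the conductor-like model of toluene, to the tenth; with nothing taken off the gap would be 1.2 kcal/mol.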